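Question: for the addition of `C#[N+][O-]` to `CC(C)=CC=O`, what does "the barrier" amount to, and how does the figure depend on where one starts counting and on the level of theory?

Read the drawn structures to begin with. In `[CH:4]#[N+:5][O-:8]` the atoms C4, N5 and O8 stand in a row, with a formal positive charge on N5 and a negative one on O8. In `C[C:7](C)=[CH:9]C=O` C7 carries two methyl groups and C9 carries the aldehyde group. The product `C[C:7]1(C)[O:8][N:5]=[CH:4][C@H:9]1C=O` holds a ring of five atoms. Two new bonds close it: C4-C9 forms and O8-C7 forms.

The forecaster reasoned that the aldehyde group would draw electron density out of the double bond and so ease the approach of the carbon end of the other partner, probably mistaking which end is helped, since the nucleophilic end of a nitrile oxide is the oxygen. It expected the two methyl groups beside the incoming oxygen, and the twisting of the unsaturated aldehyde, to push the barrier the other way. For the reaction energy the forecaster argued that two sigma bonds would be bought with two pi bonds in an unstrained ring, and it expected the lost conjugation between aldehyde and alkene to take a little of that release back.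

Now an energy is needed, and with it a convention: barriers are counted from the separated molecules; unless something else is named they are given in electronic energy, in the gas phase, at ωB97M-V/def2-TZVP//B3LYP-D3(BJ)/def2-SVP. For the saddle point, whose reacting atoms form a ring of five atoms, the calculation gives a barrier in electronic energy above the separated molecules at ωB97M-V/def2-TZVP//B3LYP-D3(BJ)/def2-SVP in the gas phase that comes to 12.4 kcal/mol. On the height of this climb, the blind forecast of 14.5 kcal/mol for the barrier in electronic energy above the separated molecules at ωB97M-V/def2-TZVP//B3LYP-D3(BJ)/def2-SVP in the gas phase was 2.1 kcal/mol too high. The two sides of the reaction are separated by a reaction energy in electronic energy between the separate, relaxed molecules of the two sides at ωB97M-V/def2-TZVP//B3LYP-D3(BJ)/def2-SVP in the gas phase that comes to -46.5 kcal/mol. The blind forecast of -42.0 kcal/mol for the reaction energy in electronic energy between the separate, relaxed molecules of the two sides at ωB97M-V/def2-TZVP//B3LYP-D3(BJ)/def2-SVP in the gas phase was 4.5 kcal/mol too high.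

Next comes the starting point of the count. The two partners form a complex, and from it the same saddle point shows a barrier in electronic energy above the complex of the two partners at ωB97M-V/def2-TZVP//B3LYP-D3(BJ)/def2-SVP in the gas phase that comes to 18.6 kcal/mol. At the geometry's own level, counted from the complex of the two partners the barrier in electronic energy at B3LYP-D3(BJ)/def2-SVP in the gas phase is 7.0 kcal/mol higher than counted from the separated molecules. One caution: in a basis of this size each partner borrows the other's basis functions once the two are close, which lowers the complex and the transition state by a few kcal/mol against the separated molecules (basis-set superposition).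

The remaining variable is the level of theory: keeping the structures of the saddle point and of the minima on both sides as B3LYP-D3(BJ)/def2-SVP gave them, the barrier in electronic energy above the separated molecules in the gas phase is 10.0 kcal/mol at B3LYP-D3(BJ)/def2-SVP, 10.9 kcal/mol at B3LYP-D3(BJ)/def2-TZVP, 14.6 kcal/mol at M06-2X/def2-TZVP and 12.4 kcal/mol at ωB97M-V/def2-TZVP. Against the geometry's own level, in electronic energy in the gas phase, the change from B3LYP-D3(BJ)/def2-SVP to B3LYP-D3(BJ)/def2-TZVP//B3LYP-D3(BJ)/def2-SVP moves the barrier, counted from the separated molecules, by 1.0 kcal/mol, which counts as about the same. With the other functional, in electronic energy in the gas phase, the change from B3LYP-D3(BJ)/def2-SVP to M06-2X/def2-TZVP//B3LYP-D3(BJ)/def2-SVP raises the barrier, counted from the separated molecules, by 4.7 kcal/mol.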